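Which bonds have to be made and broken in `F[C:5][F:9].CC[C:6]#[C:7]Cl>>CC[C:6]1=[C:7](Cl)[C@@:5]1(F)[F:9]`, and what happens at the labelled atoms? The step drawn here, read from left to right, is an addition of a singlet carbene to an alkyne (a cyclopropene forms). C5-C6 and C5-C7 have to be made, and no bond is drawn as broken. C5 is the carbene carbon of difluorocarbene, `F[C:5][F:9]`: it carries two fluorine atoms, one of them F9, and no other substituent. The alkyne `CC[C:6]#[C:7]Cl` has C6 and C7 joined by a triple bond; C6 bears an ethyl group and C7 bears a chlorine atom. In the product `CC[C:6]1=[C:7](Cl)[C:5]1(F)[F:9]`, C5, C6 and C7 make up a three-membered ring. C6-C7 is a double bond in that ring, and C5 is bonded to C6, C7 and both fluorine atoms. Every barrier is taken from the separated molecules; the structures are the gas-phase ones throughout, and a solvent model is laid on them in single-point calculations; all barriers rest on electronic energies from B3LYP-D3(BJ)/def2-SVP. This step's barrier is 2.6 kcal/mol in the gas phase and 3.2 kcal/mol in a conductor-like polarizable continuum model of acetonitrile, a shift of +0.6 kcal/mol with the change of medium. Looking at all 101 counted steps of this class, a median shift of +1.3 kcal/mol is found, and a span of +0.9 kcal/mol to +1.7 kcal/mol for eight of ten; this step belongs to those counted and lies below that span. Should a further step of the class come up, the estimate of the barrier in the conductor-like model of acetonitrile is the value in the gas phase plus 1.3 kcal/mol; the margin on that is 0.4 kcal/mol, the span's greatest distance from the median; what the margin covers is the shift's spread among the counted steps, not a model's error. Worked through for this step, 2.6 kcal/mol plus 1.3 kcal/mol equals 3.9 kcal/mol, while the conductor-like model of acetonitrile gives 3.2 kcal/mol, a distance of 0.7 kcal/mol, outside the margin; had nothing been added, only 0.6 kcal/mol would lie between the two: this step is served better without the rule.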